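Notes to self: one change, two reactions. Here is the step as drawn for the difluoromethyl member: `FC(F)[C:4]#[N+:3][S-:5].C/[N:2]=[CH:8]/CC(F)(F)F>>C[N:2]1[C:4](C(F)F)=[N:3][S:5][C@@H:8]1CC(F)(F)F`. The hydrogen member keeps the same partner, `C/N=C/CC(F)(F)F`, and differs in the three-atom partner alone, with `C#[N+][S-]` in place of `FC(F)C#[N+][S-]`.

Reading the drawing: N2 carries a methyl group, and C8 carries a hydrogen and the trifluoroethyl chain, in both members. The group that varies stands on C4, directly on an atom that gains a bond. C4-N2 forms at that end of the three-atom unit. S5-C8 forms at the other end, with N3 between C4 and S5. N2-C8 drops to a single bond, and C4-N3 drops from a triple to a double bond. The product holds a five-membered ring.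

Open questions for later me. What does difluoromethyl on C4, in place of hydrogen, do to the barrier? Does C4-N2, the bond at the substituted atom, stand anywhere different at the transition state? And S5-C8, at the far end? Where does each step finish?

Energies need a convention: what follows is electronic energy at ωB97M-V/def2-TZVP on geometries from B3LYP-D3(BJ)/def2-SVP in the gas phase wherever nothing else is named, with each barrier counted from the separated molecules. Now the barrier, with the one group swapped: from the hydrogen member to the difluoromethyl member the barrier in electronic energy above the separated molecules at ωB97M-V/def2-TZVP//B3LYP-D3(BJ)/def2-SVP in the gas phase goes down by 3.9 kcal/mol, from 4.1 kcal/mol to 0.2 kcal/mol.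

On to the two transition states, taking the bond at the substituted carbon and then the bond at sulfur. For reading them, by bond order is meant the Wiberg bond order in the IAO basis, at B3LYP-D3(BJ)/def2-SVP. As for position along the path, the transition state is early in both members. Bond by bond, the two members are about the same in the mean share of their change in bond order that the two forming bonds have made, the share of its change in bond order that C4-N2 has made, the share of its change in bond order that S5-C8 has made and the synchronicity, all at the transition state.

Next, the far end of the step, with the ring closed in each member: the reaction energy in electronic energy between the separate, relaxed molecules of the two sides at ωB97M-V/def2-TZVP//B3LYP-D3(BJ)/def2-SVP in the gas phase for the difluoromethyl member, -55.2 kcal/mol, is lower than that for the hydrogen member, -49.0 kcal/mol.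

Then a second pair of barriers to set beside the pair above: the barrier in electronic energy above the separated molecules at B3LYP-D3(BJ)/def2-SVP in the gas phase for the difluoromethyl member, -4.9 kcal/mol, is lower than that for the hydrogen member, -0.2 kcal/mol.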